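Two bonds have to be made in `Fc1cccc([N:1]=[N+:8]=[N-:3])c1.N#C[C:5](C#N)=[CH2:2]>>N#C[C:5]1(C#N)[N:3]=[N:8][N:1](c2cccc(F)c2)[CH2:2]1`: N1-C2 and N3-C5. N1 is the azide nitrogen that carries the fluorinated aryl ring, and N3 is the terminal nitrogen of the azide. C2 is the methylene end of the alkene, and C5 is the carbon that bears both cyano groups. Nothing in the drawing breaks outright, and C2-C5 and N1-N8 each drop to a single bond. The product is a five-membered ring of three nitrogen atoms and two carbon atoms.

The step drawn here, read from left to right, is a 1,3-dipolar cycloaddition of an azide to an alkene.

Where do the structures of this step come from? The saddle point and the minima on both sides were optimised at B3LYP-D3(BJ)/def2-SVP in the gas phase, and every other level here is a single point on those geometries. Here the level is B3LYP-D3(BJ)/def2-SVP in the gas phase, energies are told in electronic energy and a barrier is measured from the separated molecules, save where something else is named.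

What does a change of level do to the barrier of this one saddle point, and in which direction? The answers come one functional after another, each basis set in turn. Set against B3LYP-D3(BJ)/def2-SVP, B3LYP/def2-SVP//B3LYP-D3(BJ)/def2-SVP raises the barrier, counted from the separated molecules, by 6.5 kcal/mol; both barriers are in electronic energy in the gas phase. The next level has another basis set as well: set against B3LYP-D3(BJ)/def2-SVP, B3LYP/6-31G(d)//B3LYP-D3(BJ)/def2-SVP raises the barrier, counted from the separated molecules, by 5.9 kcal/mol; both barriers are in electronic energy in the gas phase. The geometry's own functional on that other basis set comes next: set against B3LYP-D3(BJ)/def2-SVP, B3LYP-D3(BJ)/6-31G(d)//B3LYP-D3(BJ)/def2-SVP moves the barrier, counted from the separated molecules, by 0.6 kcal/mol: the two values count as about the same; both barriers are in electronic energy in the gas phase. Two further functionals remain, each on its own basis set. For the first of them, set against B3LYP-D3(BJ)/def2-SVP, M06-2X/6-31G(d)//B3LYP-D3(BJ)/def2-SVP raises the barrier, counted from the separated molecules, by 2.7 kcal/mol; both barriers are in electronic energy in the gas phase. For the second, set against B3LYP-D3(BJ)/def2-SVP, PBE0-D3(BJ)/def2-SVP//B3LYP-D3(BJ)/def2-SVP lowers the barrier, counted from the separated molecules, by 1.2 kcal/mol; both barriers are in electronic energy in the gas phase.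

How high is the barrier itself at each of these levels? The geometry's own level starts the row with a barrier of 11.0 kcal/mol above the separated molecules, in electronic energy at B3LYP-D3(BJ)/def2-SVP in the gas phase. Next in the same order stands a barrier of 17.5 kcal/mol above the separated molecules, in electronic energy at B3LYP/def2-SVP//B3LYP-D3(BJ)/def2-SVP in the gas phase. Then comes a barrier of 16.9 kcal/mol above the separated molecules, in electronic energy at B3LYP/6-31G(d)//B3LYP-D3(BJ)/def2-SVP in the gas phase. The row goes on with a barrier of 10.4 kcal/mol above the separated molecules, in electronic energy at B3LYP-D3(BJ)/6-31G(d)//B3LYP-D3(BJ)/def2-SVP in the gas phase. The fifth entry is a barrier of 13.7 kcal/mol above the separated molecules, in electronic energy at M06-2X/6-31G(d)//B3LYP-D3(BJ)/def2-SVP in the gas phase. The row closes with a barrier of 9.8 kcal/mol above the separated molecules, in electronic energy at PBE0-D3(BJ)/def2-SVP//B3LYP-D3(BJ)/def2-SVP in the gas phase.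

What lies between the two sides of the step, once the five-membered ring has closed? The geometry's own level has a -16.5 kcal/mol reaction energy between the separate, relaxed molecules of the two sides, in electronic energy at B3LYP-D3(BJ)/def2-SVP in the gas phase. Next in the same order stands a -10.0 kcal/mol reaction energy between the separate, relaxed molecules of the two sides, in electronic energy at B3LYP/def2-SVP//B3LYP-D3(BJ)/def2-SVP in the gas phase. Then comes a -11.3 kcal/mol reaction energy between the separate, relaxed molecules of the two sides, in electronic energy at B3LYP/6-31G(d)//B3LYP-D3(BJ)/def2-SVP in the gas phase. The row goes on with a -17.8 kcal/mol reaction energy between the separate, relaxed molecules of the two sides, in electronic energy at B3LYP-D3(BJ)/6-31G(d)//B3LYP-D3(BJ)/def2-SVP in the gas phase. The fifth entry is a -23.2 kcal/mol reaction energy between the separate, relaxed molecules of the two sides, in electronic energy at M06-2X/6-31G(d)//B3LYP-D3(BJ)/def2-SVP in the gas phase. The row closes with a -24.1 kcal/mol reaction energy between the separate, relaxed molecules of the two sides, in electronic energy at PBE0-D3(BJ)/def2-SVP//B3LYP-D3(BJ)/def2-SVP in the gas phase.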